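Of the four reacting carbons in `Fc1ccccc1-[c:3]1nc[cH:1][n:4][n:7]1.C1CC1[C:5]#[CH:2]>>Fc1ccccc1-[c:3]1nc[cH:1][cH:2][c:5]1C1CC1.[N:4]#[N:7]`, C3 carries an ortho-fluorophenyl group, C1 carries a hydrogen, C2 carries a hydrogen and C5 carries a cyclopropyl group.

As drawn, from left to right, this step is a Diels-Alder reaction of a triazine or pyridazine with an alkyne in which dinitrogen leaves in the same kinetic step. From the saddle point the path followed at this level leads down to the aromatic ring and dinitrogen and passes the bicyclic adduct's geometry without stopping at a minimum.

What is each molecule? The left-hand one, `Fc1ccccc1-[c:3]1nc[cH:1][n:4][n:7]1`, is a triazine: a six-membered ring of three nitrogen atoms and three carbon atoms. N4 and N7 are neighbours in it and link C3 to C1 along one side of the ring. An unlabelled nitrogen and an unlabelled carbon link them along the other side, so C3 and C1 stand opposite each other. The partner, `[CH:2]#[C:5]C1CC1`, is a terminal alkyne, with C5 and C2 joined by a triple bond.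

Which bonds change? C3-C5 forms and C1-C2 forms, so the two alkyne carbons bridge C3 and C1. C3-N7 breaks and N4-C1 breaks, which sets N4 and N7 free as dinitrogen, `N#N`, a molecule with a triple bond between its two atoms.

What is new in the product? The product, `Fc1ccccc1-[c:3]1nc[cH:1][cH:2][c:5]1C1CC1`, has a pyridine ring, six-membered with a single nitrogen atom, and the alkyne carbons C5 and C2 now stand in it as neighbours. C3 bears the fluorophenyl group and is bonded to C5, which bears the cyclopropyl group, while C1 and C2 bear one hydrogen each.

On geometries from B3LYP-D3(BJ)/def2-SVP throughout: electronic energies in the gas phase, with barriers from the separated molecules. Between B3LYP-D3(BJ)/def2-SVP and B3LYP-D3(BJ)/def2-TZVP this step's barrier moves by +3.9 kcal/mol: from 16.5 kcal/mol to 20.4 kcal/mol. The 296 steps of its class computed alike show +3.5 kcal/mol in the median for that change, eight of ten between +2.7 kcal/mol and +5.0 kcal/mol: this step lies inside that span. Take the barrier at B3LYP-D3(BJ)/def2-SVP of a next step computed alike and add the median of its class; the barrier at B3LYP-D3(BJ)/def2-TZVP should lie within 1.5 kcal/mol of that: among the steps counted the allowance covered eight of ten or more. By themselves this step's two barriers differ by 3.9 kcal/mol; adding the median gives 20.0 kcal/mol and leaves 0.4 kcal/mol: within the allowance. None of the 296 steps counted is this step.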